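The question is what the step `CC(C)(C)/[C:9](=[CH:8]/[CH:5]=[N:4]/C)[O:3][C:2](C)=O>>CC(C)(C)[C:9](/[CH:8]=[CH:5]\[N:4](C)[C:2](C)=O)=[O:3]` does to its atoms and bonds. N4-C2 has to form and O3-C2 has to break. As drawn, from left to right, this step is a 1,5-shift of an acyl group from oxygen to nitrogen.

The reactant is an enol ester whose chain runs from the imine nitrogen N4 through C5 and C8 to C9. N4 carries a methyl group and is doubly bonded to C5, a carbon bearing one hydrogen. C8 also bears one hydrogen and is doubly bonded to C9. C9 carries a tert-butyl group and O3, and O3 is joined to C2, the carbonyl carbon of the acetyl group. Across the double bond between C8 and C9, O3 and C5 stand cis; across the double bond between N4 and C5, the methyl group and C8 stand trans.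

The product is an amide and a ketone in one molecule. N4 is now bonded to three carbons: its methyl group, C5 and C2, which has become the amide carbonyl carbon. O3 is the ketone oxygen on C9. Between the two sides, C5-C8 rises to a double bond, and C9-O3 rises to a double bond. N4-C5 drops to a single bond, and C8-C9 drops to a single bond. Across the double bond between C5 and C8, N4 and C9 stand cis.

One set of geometries, optimised at B3LYP-D3(BJ)/def2-SVP, serves both levels; electronic energies in the gas phase are used throughout; each reaction energy is taken between the reactant and the product, each at its lowest located minimum. This step's reaction energy reads -11.6 kcal/mol at B3LYP-D3(BJ)/def2-SVP and -11.0 kcal/mol at B3LYP-D3(BJ)/def2-TZVP; the shift is +0.6 kcal/mol. For this class (156 counted steps), the shift has a median of +1.5 kcal/mol, eight of ten from +0.6 kcal/mol to +2.4 kcal/mol; this step, one of those counted, lies at the lower end of that span. As to a further step of the class, its reaction energy at B3LYP-D3(BJ)/def2-SVP plus 1.5 kcal/mol stands for the one at B3LYP-D3(BJ)/def2-TZVP; the margin is 0.9 kcal/mol (how far the span above reaches from its median); what the margin covers is the shift's spread among the counted steps, not the error of either level. Applied to this step, the rule turns -11.6 kcal/mol into -10.1 kcal/mol (plus 1.5 kcal/mol), against -11.0 kcal/mol at B3LYP-D3(BJ)/def2-TZVP; the difference, 0.9 kcal/mol, is inside the margin.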